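How high is the barrier of the step `Clc1cccc(/[CH:4]=[S+:1]/[O-:2])c1.CS[CH:3]=[CH2:5]>>CS[C@@H:3]1[O:2][S:1][C@H:4](c2cccc(Cl)c2)[CH2:5]1`, and on what does that number depend?

C4 bears a meta-chlorophenyl group and a hydrogen and is double-bonded to S1. S1 carries the positive formal charge and O2, bonded to S1, the negative one. On the alkene a methylthio group sits on C3, and C5 is a methylene end. The new bonds are C4-C5 and O2-C3. C4-S1 and C5-C3 each drop to a single bond. The product holds a five-membered ring with sulfur and oxygen adjacent.

As drawn, from left to right, this step is a 1,3-dipolar cycloaddition of a sulfine (a thiocarbonyl oxide) to an alkene.

The forecaster reasoned that the positive S1 and the aryl group made C4 the electrophilic end. The forecaster reasoned that the methylthio group on C3 made C5 electron-rich. The forecaster expected a polarized but largely concerted path with a barrier typical of one. The forecaster judged that trading two pi bonds for two sigma bonds would be favourable. The forecaster expected the weak sulfur-oxygen bond and the lost conjugation with the aryl ring to make the energy release clearly smaller than for carbon-rich cycloadditions.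

What follows is electronic energy at ωB97M-V/def2-TZVP on geometries from B3LYP-D3(BJ)/def2-SVP in the gas phase wherever nothing else is named, with each barrier counted from the separated molecules.

The climb to the saddle point starts as an 8.8 kcal/mol barrier in electronic energy above the separated molecules at ωB97M-V/def2-TZVP//B3LYP-D3(BJ)/def2-SVP in the gas phase. Concerning the barrier, the blind forecast of 14.0 kcal/mol for the barrier in electronic energy above the separated molecules at ωB97M-V/def2-TZVP//B3LYP-D3(BJ)/def2-SVP in the gas phase lies 5.2 kcal/mol over the calculated value. Zero-point vibration enters next, with a 10.6 kcal/mol barrier in electronic energy with zero-point energy above the separated molecules at ωB97M-V/def2-TZVP//B3LYP-D3(BJ)/def2-SVP in the gas phase. Enthalpy brings a 9.8 kcal/mol barrier in enthalpy above the separated molecules at ωB97M-V/def2-TZVP//B3LYP-D3(BJ)/def2-SVP in the gas phase.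

The free energy of activation is the difference in free energy between the saddle point and the state from which the count starts. The harmonic treatment yields a 24.8 kcal/mol barrier in free energy (harmonic, 1 atm) above the separated molecules at ωB97M-V/def2-TZVP//B3LYP-D3(BJ)/def2-SVP in the gas phase. The low modes receive their own treatment in a 25.2 kcal/mol barrier in free energy (low modes after Grimme, 1 atm) above the separated molecules at ωB97M-V/def2-TZVP//B3LYP-D3(BJ)/def2-SVP in the gas phase. The standard state comes last, where a 22.9 kcal/mol barrier in free energy (harmonic, 1 M) above the separated molecules at ωB97M-V/def2-TZVP//B3LYP-D3(BJ)/def2-SVP in the gas phase stands beside a 23.3 kcal/mol barrier in free energy (low modes after Grimme, 1 M) above the separated molecules at ωB97M-V/def2-TZVP//B3LYP-D3(BJ)/def2-SVP in the gas phase.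

Each of these barriers starts from the separated molecules. A second zero is the complex of the partners at the reactant end of the path. There the calculation has a 16.2 kcal/mol barrier in electronic energy above the complex of the two partners at ωB97M-V/def2-TZVP//B3LYP-D3(BJ)/def2-SVP in the gas phase. In free energy the same start carries an 18.4 kcal/mol barrier in free energy (low modes after Grimme, 1 atm) above the complex of the two partners at ωB97M-V/def2-TZVP//B3LYP-D3(BJ)/def2-SVP in the gas phase. Counted from the complex of the two partners the barrier in electronic energy at B3LYP-D3(BJ)/def2-SVP in the gas phase is 12.3 kcal/mol higher than counted from the separated molecules. Keep basis-set superposition in mind: with a double-zeta basis, partners that sit close use each other's basis functions, so the complex and the saddle point both come out a few kcal/mol too low relative to the separated molecules.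

Where the step leads is the last question. The blind forecast of -24.0 kcal/mol for the reaction energy in electronic energy between the separate, relaxed molecules of the two sides at ωB97M-V/def2-TZVP//B3LYP-D3(BJ)/def2-SVP in the gas phase lies 13.5 kcal/mol over the calculated value. The step ends with a -30.0 kcal/mol reaction energy in electronic energy between the minima at the two ends of the path at ωB97M-V/def2-TZVP//B3LYP-D3(BJ)/def2-SVP in the gas phase. The full separation gives a -37.5 kcal/mol reaction energy in electronic energy between the separate, relaxed molecules of the two sides at ωB97M-V/def2-TZVP//B3LYP-D3(BJ)/def2-SVP in the gas phase. The step also has a -32.3 kcal/mol reaction energy in electronic energy between the minima at the two ends of the path at B3LYP-D3(BJ)/def2-SVP in the gas phase.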